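`C([C@H](NC(=O)c1cc(cc(c1)Cl)Cl)C(N1CCC2(CCCC2)CC1)=O)[CH2:4][C:6]([N:7]([CH2:5][C:8](=[O:2])O)[CH3:3])=[O:1]` Start at the aromatic end, a phenyl ring with chlorines at both meta positions. Its carbonyl forms an amide to the nitrogen on the stereocentre. That stereocentre carries a second amide, whose nitrogen sits in a piperidine ring, and the far carbon of the piperidine is a spiro centre shared with a cyclopentane. The remaining arm of the stereocentre runs through two methylene groups, the last being C4, into the carbonyl carbon C6 with its oxygen O1. C6 is bonded to N7, and that bond is the moving part. The step is a rotation about the bond from carbon to nitrogen in a tertiary amide. N7 carries a methyl group, C3, and a methylene, C5, which leads on to the acid carbon C8 and its carbonyl oxygen O2. The source of the energies and structures is a neural network potential, OrbMol v2. The drawing leaves plenty open. Which nitrogen substituent sits by O1 at each end of the motion? Does N7 stay planar on the way up, and how far does C6-N7 stretch? Do the other bonds at C6 respond? Does the acid arm stay still? What does the climb cost, in each direction?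

Take the two ends first. Before the turn C3 stands on the side of O1, and after the turn C5 does. Now the torsions that track the motion. The torsion O1-C6-N7-C3 is about -5° before the turn, 72° in the transition structure and about 170° after the turn. At the saddle point the torsion O1-C6-N7-C5 comes to -59°; it is about -170° before the turn and about 5° after the turn. Next, the geometry at the top of the path. At the transition state C3 and C5 straddle the carbonyl plane and lean toward O1. On to the nitrogen. C6-N7 moves from 1.36 Å through 1.44 Å at the saddle point to 1.36 Å. Before the turn the angle sum at N7 is 359°, at the transition state about 340°, after the turn 358°. Now the neighbours of the carbonyl carbon. C6-O1 moves from 1.23 Å before the turn to 1.21 Å at the saddle and to 1.23 Å after the turn. C6-C4 passes from 1.52 Å before the turn to 1.50 Å in the transition structure and to 1.52 Å after the turn. Then the acid arm. C5-C8 turns as well on the way. Before the turn the torsion angle N7-C5-C8-O2 is about 180°, at the transition state -121°, after the turn about -170°. OrbMol v2 was built to copy ωB97M-V/def2-TZVPD.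

Now the energies. The scale is gas-phase electronic energy, from the starting form, where nothing else is named. The path demands a climb of 20.2 kcal/mol in electronic energy to the saddle point, and the thermal treatment gives a free energy barrier of 19.7 kcal/mol at 298 K and one atmosphere (low modes after Grimme). One starting conformer underlies the barrier. The second minimum sits 1.5 kcal/mol above the first in electronic energy. In free energy at 298 K, end minus start is 0.9 kcal/mol. The same saddle point sets a barrier of 18.7 kcal/mol in electronic energy for the way back. These notes follow the single path drawn here. Only one of the two paths over the top was computed.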